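We put the whole structure on the board: `[CH2:7]1[CH:1]([CH2:8][CH2:4][N:6]([CH2:5]1)[C:3]([CH3:9])=O)[C:2](=O)N1CC(=C(C(N(C)Cc2cc(C(F)(F)F)cc(C(F)(F)F)c2)=O)CC1)c1ccccc1`. We start at the aryl end, where a benzene ring carries trifluoromethyl groups at both meta positions. A methylene group joins that ring to an amide nitrogen, which also holds a methyl group. The amide carbonyl sits on an alkene carbon of a tetrahydropyridine ring, and the neighbouring alkene carbon bears a phenyl group. We cross to the nitrogen of that ring, which is acylated by carbonyl C2, and C2 is bonded to C1 of a piperidine ring. We walk that ring as C4-C8-C1-C7-C5-N6, and it closes through the bond from N6 back to C4. At N6 sits an acetyl group, with C3 as its carbonyl carbon and C9 as its methyl carbon. No bond forms or breaks: this is a piperidine ring passing out of its chair. C2 on C1 is equatorial in the starting chair. Behind the energies and geometries stands a neural network potential, OrbMol v2.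

The forecaster began at N6, where the acetyl group held the nitrogen almost flat and left less torsional cost around the C4-N6 and C5-N6 bonds. It reasoned that the ring already accepted some flattening there, and that the barrier top and the twist-boat ought to come somewhat cheaper than in an all-carbon ring. Strain between the amide's substituents and C4 and C5 hardly changed along the motion, and it set that aside as a minor term. At C1 it saw carbonyl C2 leaving its equatorial place for a pseudo-equatorial seat in a well-chosen twist-boat, with some eclipsing against C7 and C8 on the way, which added a little to the end point and the barrier. The distant aryl groups seemed to keep most of their dispersion contacts, and it left them out. It settled on a barrier just under the all-carbon value and a twist-boat lying well above the chair.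

Now we turn to the calculation. From the chair the ring moves to a twist-boat. The potential approximates ωB97M-V/def2-TZVPD. We trace the ring first, then N6. The ring's puckering amplitude moves from 0.56 Å through 0.63 Å at the saddle point to 0.77 Å. The total of the bond angles around N6 goes from about 360° in the chair to 360° in the transition state and to about 360° in the twist-boat. At the saddle point the tilt about C3-N6, counted from flat, comes to about 5°. Barriers count from the starting form, as gas-phase electronic energy. We read a climb of 6.3 kcal/mol to the saddle point. A single starting conformer underlies the barrier. We set the forecast beside the calculation. On the barrier the forecaster gave 9.8 kcal/mol, which is 3.5 kcal/mol too high. Counted from the start, the final form is 3.4 kcal/mol higher, and we count 2.9 kcal/mol for the reverse step. The guess for end minus start, 4.8 kcal/mol, lay 1.4 kcal/mol too high. The step stops short of the opposite chair, which was left out.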